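Bonds to sort out in `C/[N:5]=[CH:9]/[N-:2][N+:4]#[C:7]c1ccncc1>>C[n:5]1[cH:9][n:2][n:4][c:7]1-c1ccncc1`: C7-N5 has to be made, and nothing has to be broken outright.

As drawn, from left to right, this step is a ring closure of an N-imidoyl nitrile imine to a 4H-1,2,4-triazole.

The reactant is an open chain of five heavy atoms in the sequence N5, C9, N2, N4, C7, with a formal negative charge on N2 and a formal positive charge on N4. N5 carries the methyl group and is drawn with a double bond to C9, which bears a hydrogen. C7 carries the pyridine ring and is drawn with a triple bond to N4. N5 and C7 are the two ends of the chain, and those are the atoms to join. Three drawn bonds of the chain matter as well: C9-N5 is drawn double, C7-N4 triple and N2-C9 single. What is new in the product is the ring closed by C7-N5, with no formal charges left; N5 now bears the methyl group and stands in the ring between C7 and C9, C7 bears the pyridine ring, and N2-C9 gains double-bond character, while in the Kekulé form C7-N4 drops to a double bond and C9-N5 to a single bond.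

B3LYP-D3(BJ)/def2-SVP, gas phase, for energies, geometries and harmonic frequencies alike; in this class one molecule passes through the saddle point, and both barriers count from the reactant at its lowest located minimum. No vibration is ever at rest; what all of them keep at absolute zero is the zero-point energy, and its change enters the barrier. This step's barrier: 5.8 kcal/mol in electronic energy, 5.4 kcal/mol with zero-point energy; the correction is -0.4 kcal/mol. The median of the corrections over 65 counted steps of this class is -0.5 kcal/mol; between -0.6 kcal/mol and -0.4 kcal/mol lie four of five; the step told here lies at the upper end of that range. The electronic barrier of a further step, lowered by 0.5 kcal/mol, estimates the barrier with zero-point energy; the margin, 0.1 kcal/mol, was enough for at least four in five counted steps. For this step the median correction gives 5.3 kcal/mol, the computed barrier 5.4 kcal/mol: a gap of 0.1 kcal/mol, inside the margin.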